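In the reaction `N#Cc1ccc([N:4]=[N+:7]=[N-:1])cc1.C[C:2]#[C:5]c1ccoc1>>C[c:2]1[n:4](-c2ccc(C#N)cc2)[n:7][n:1][c:5]1-c1ccoc1`, the azide nitrogen N4 carries a benzene ring, and that ring bears a cyano group at the position opposite N4. N7 stands in the middle of the azide chain with a positive formal charge, and N1 stands at its end with a negative formal charge; neither bears a substituent. On the alkyne, C2 carries a methyl group and C5 carries a furan ring, attached through a ring carbon. The drawing pairs N4 with C2 and N1 with C5. The new bonds N4-C2 and N1-C5 form, and a ring of five atoms closes, with N7 between N4 and N1 and with C2 joined to C5. The product keeps the methyl group on C2, the furan ring on C5 and the cyano-bearing benzene ring on N4. As drawn, from left to right, this step is a 1,3-dipolar cycloaddition of an azide to an alkyne.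

How high is the barrier of this step? And once one saddle point can be quoted in several kinds of energy, which number stands for which quantity? What follows is electronic energy at ωB97M-V/def2-TZVP on geometries from B3LYP-D3(BJ)/def2-SVP in the gas phase, with each barrier counted from the separated molecules, wherever nothing else is named. The saddle point of the step stands at a 21.3 kcal/mol barrier at ωB97M-V/def2-TZVP//B3LYP-D3(BJ)/def2-SVP in the gas phase, in electronic energy, above the separated molecules. This bare electronic value is the starting point for each kind of energy below. Zero-point energy enters next, and with it the calculation arrives at a 22.0 kcal/mol barrier at ωB97M-V/def2-TZVP//B3LYP-D3(BJ)/def2-SVP in the gas phase, in electronic energy with zero-point energy, above the separated molecules. The barrier, counted from the separated molecules, moves by 0.7 kcal/mol when electronic energy with zero-point energy takes the place of electronic energy at B3LYP-D3(BJ)/def2-SVP in the gas phase: the two values count as about the same. Enthalpy is the next kind, and here the saddle point carries a 21.6 kcal/mol barrier at ωB97M-V/def2-TZVP//B3LYP-D3(BJ)/def2-SVP in the gas phase, in enthalpy, above the separated molecules. The barrier, counted from the separated molecules, moves by 0.3 kcal/mol when enthalpy takes the place of electronic energy at B3LYP-D3(BJ)/def2-SVP in the gas phase: the two values count as about the same.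

The free energy of activation is the Gibbs energy of the saddle point minus that of the starting molecules in their standard state, the quantity that transition-state theory connects to a rate constant. In the harmonic treatment of the vibrations, the step shows a 34.7 kcal/mol barrier at ωB97M-V/def2-TZVP//B3LYP-D3(BJ)/def2-SVP in the gas phase, in free energy (harmonic, 1 atm), above the separated molecules. The barrier, counted from the separated molecules, rises by 13.4 kcal/mol when free energy (harmonic, 1 atm) takes the place of electronic energy at B3LYP-D3(BJ)/def2-SVP in the gas phase. The low modes can be treated in a second way, after Grimme, and that treatment brings a 36.1 kcal/mol barrier at ωB97M-V/def2-TZVP//B3LYP-D3(BJ)/def2-SVP in the gas phase, in free energy (low modes after Grimme, 1 atm), above the separated molecules. The barrier, counted from the separated molecules, rises by 14.8 kcal/mol when free energy (low modes after Grimme, 1 atm) takes the place of electronic energy at B3LYP-D3(BJ)/def2-SVP in the gas phase. What remains is the standard state: how does the free energy read when the reference concentration changes? In the harmonic treatment, the new standard state gives a 32.8 kcal/mol barrier at ωB97M-V/def2-TZVP//B3LYP-D3(BJ)/def2-SVP in the gas phase, in free energy (harmonic, 1 M), above the separated molecules. With the low modes after Grimme, the same standard state gives a 34.2 kcal/mol barrier at ωB97M-V/def2-TZVP//B3LYP-D3(BJ)/def2-SVP in the gas phase, in free energy (low modes after Grimme, 1 M), above the separated molecules.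

Where does the step lead? The path ends with a -62.8 kcal/mol reaction energy at ωB97M-V/def2-TZVP//B3LYP-D3(BJ)/def2-SVP in the gas phase, in electronic energy, between the minima at the two ends of the path. The same minima give a -59.4 kcal/mol reaction energy at B3LYP-D3(BJ)/def2-SVP in the gas phase, in electronic energy, between the minima at the two ends of the path.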